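How high is the barrier to closing an aryl ring onto rhodium? The step reads: `[Rh+2:3]<-1<-2<-3<-4(<-[cH]5[cH]4[cH]1[cH-]3[cH]25)([O:1]C(C(C)(C)C)=[O:6])<-[n:4]1c(-c2[cH:5]cccc2)c2sccc2c(n1N)=O>>[Rh+2:3]<-1<-2<-3<-45(<-[O:1]=C([OH:6])C(C)(C)C)(<-[n:4]6n(c(=O)c7c(c6-c6cccc[c:5]56)scc7)N)<-[cH]5[cH]1[cH]2[cH]4[cH-]53` The step is a carbon-hydrogen cleavage at rhodium in which a bound carboxylate takes the hydrogen. By the drawing, Rh3-C5 and H5-O6 form, and C5-H5 breaks. Energies and coordinates were computed with OrbMol v2, which is a neural network potential. At the start Rh3 holds cyclopentadienyl and pivalate. O1 links the pivalate to Rh3, with O6 as its carbonyl oxygen at the start. The nitrogen N4 also sits on Rh3 and belongs to a heterocycle that carries a ring carbonyl, a fused thiophene and an amino group on the neighbouring nitrogen. The ring carbon beside N4 bears the aryl group, and C5 lies next to the point of attachment on that aryl ring. Though it is not drawn, at the start C5 is in contact with Rh3. The system is a cation with one charge, taken without a counterion. The end form keeps the acid on Rh3 through its carbonyl oxygen O1, and a metallacycle runs from Rh3 through C5, the aryl ring and the heterocycle back to N4.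

The forecast had a note on the starting form, the drawing and the kind of step before it, and no number. It reasoned that the plain cyclopentadienyl ring, a modest donor, left Rh3 electrophilic in a cationic complex, while the free oxygen O6 of the pivalate sat near H5 as a strong internal base. With N4 anchoring the aryl group and C5 already held against Rh3, it judged that little reorganisation was needed and that the closure would give a favourable metallacycle. The aryl ring still had to twist towards the plane of the heterocycle at some cost in strain, yet the activated C5-H5 bond and the electron-rich carboxylate led it to a low barrier, counted from this pre-organised minimum. It pictured a concerted saddle point with proton transfer well advanced, the bond from Rh3 to C5 almost formed, and H5 about midway between C5 and O6. For the end it weighed a strong metal-aryl bond replacing the carbon-hydrogen bond against the carbonyl oxygen of the neutral acid, a weaker donor than the carboxylate had been, and it settled on a moderately downhill step.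

OrbMol v2 imitates ωB97M-V/def2-TZVPD, and a small network trained at this level on like steps corrected the electronic energies. Zero-point energy is not part of the electronic energies, while a hydrogen moves in this step. The scale is gas-phase electronic energy, from the starting minimum. The path crosses a saddle point 4.6 kcal/mol above the start. A single initial conformer underlies the barrier. The barrier starts from the form with one free carboxylate arm, not from the chelate. The guess for the barrier, 9.5 kcal/mol, proved 4.9 kcal/mol too high. Counted from the start, the final form is 13.6 kcal/mol lower. The same profile assigns 18.2 kcal/mol for the reverse step. For the end minus the start the guess was -5.0 kcal/mol, 8.6 kcal/mol too high.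

The geometries follow the bonds named in the drawing. Rh3-C5 runs from 2.56 Å at the start to 2.20 Å in the transition structure and to 2.02 Å at the end. On Rh3-C5 at the transition state the forecaster offered 2.17 Å, which is 0.03 Å too short. C5-H5 is 1.09 Å at the start and 1.29 Å at the saddle point. On C5-H5 at the saddle the forecaster named 1.33 Å, which is 0.04 Å too long. At the saddle point H5-O6 is 1.37 Å, at the end 0.98 Å. The angle C5-H5-O6 measures 165° at the saddle. Around the metal, Rh3-O1 is 2.03 Å at the start, 2.07 Å at the transition state and 2.14 Å at the end. Within the forming metallacycle, the angle N4-Rh3-C5 is 77° at the transition state and 78° at the end, and the angle O1-Rh3-C5 measures 101° in the transition state. Just this step of the cycle was calculated.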